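`Clc1ccc(/[CH:2]=[S+:7]/[O-:1])cc1.CS[C:8]#[CH:5]>>CS[C:8]1=[CH:5][O:1][S:7][C@H:2]1c1ccc(Cl)cc1`

`Clc1ccc(/[CH:2]=[S+:7]/[O-:1])cc1.N#CC[C:8]#[CH:5]>>N#CC[C:8]1=[CH:5][O:1][S:7][C@@H:2]1c1ccc(Cl)cc1`

One class holds both reactions shown: taken from left to right as drawn, either one is a 1,3-dipolar cycloaddition of a sulfine (a thiocarbonyl oxide) to an alkyne.

One group separates these two reactions: the methylthio member has a methylthio group on C8 of its alkyne, and the cyanomethyl member has a cyanomethyl group at that spot. The left-hand side of each reaction holds two molecules. One is the same sulfine in both members: C2 carries a hydrogen and a para-chlorophenyl ring and is double-bonded to S7, and S7 carries O1, with a formal plus charge on S7 and a formal minus charge on O1. The other is a terminal alkyne, with a hydrogen on C5 and the changed group on C8. The right-hand side holds one neutral molecule with a ring of five atoms: C2, C8, C5, O1 and S7.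

Two bonds form, the same pair in both members: C2-C8 and O1-C5. C2-S7 drops to a single bond. C8-C5 is a triple bond on the left-hand side and a double bond on the right-hand side. The two formal charges are gone.

In the methylthio member the group is attached to C8 through its sulfur. In the cyanomethyl member it is attached through its methylene carbon, and the cyano group stands on that carbon, one atom away from C8. On both sides the group sits directly on C8, one of the atoms whose bonds change.

A difference of 1.0 kcal/mol or less is too close to call; above that, the lower reaction energy is the more negative or less positive one; the same structures, optimised at B3LYP-D3(BJ)/def2-SVP, are used for both kinds of energy, and the harmonic frequencies come from that level; either member's reaction energy is a difference between the separate, relaxed molecules of the two sides: right-hand side less left-hand side; only the kind of energy changes; level and medium stay B3LYP-D3(BJ)/def2-SVP and the gas phase; free energy is meant at 298.15 K, with each molecule as an ideal gas at 1 atm; where two molecules become one, the free motion of two is traded for vibration in one, and the entropy so lost puts the reaction energy in free energy above the electronic one.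

In electronic energy the reaction energy of the methylthio member is -63.9 kcal/mol and that of the cyanomethyl member -65.4 kcal/mol; the difference comes to 1.5 kcal/mol, and the lower value belongs to the cyanomethyl member.

In free energy, -46.0 kcal/mol is computed as the reaction energy of the methylthio member, -47.7 kcal/mol as that of the cyanomethyl member; the two differ by 1.7 kcal/mol, with the cyanomethyl member the lower.

Run the cyanomethyl member's reaction forwards and the methylthio member's backwards, on paper: the energy of that exchange is the cyanomethyl member's reaction energy less the methylthio member's.

On going from electronic energy to free energy the reaction energy of the methylthio member shifts by +17.9 kcal/mol, the one of the cyanomethyl member by +17.7 kcal/mol; that takes the difference from -1.5 kcal/mol to -1.7 kcal/mol: a change of 0.2 kcal/mol.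

From 461 reactions of this class 566 pairs were formed and counted: this change of the kind of energy shifts a reaction energy by 17.2 kcal/mol and the difference within a pair by 0.6 kcal/mol, median sizes; in eight pairs out of ten the difference changes by at most 1.0 kcal/mol; of 435 pairs with a lower member in electronic energy, that member is still the lower in free energy in 403, the other one in none, and the call is too close in 32; this pair is part of that count.

For a pair of the class that was not counted, take the difference as it stands in electronic energy and use that value in free energy: eight pairs out of ten stay within 1.0 kcal/mol; the lower member stays the lower in 403 of 435 pairs that can be ranked; the 0.6 kcal/mol of a difference compares with 17.2 kcal/mol for a reaction energy on its own: at least double; the accuracy of the harmonic treatment is not what these counts test.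

In this pair the difference changes by 0.2 kcal/mol, within the rule's 1.0 kcal/mol; the ranking is the same both times: the cyanomethyl member lies lower in electronic energy and in free energy.

How often such an estimate holds was counted on some computed cases of the class; for further cases it may hold less often.

A basis as small as def2-SVP describes oxidised sulfur poorly. On the same geometries the more reliable ωB97M-V/def2-TZVP gives electronic reaction energies of -53.6 kcal/mol for the methylthio member and -55.4 kcal/mol for the cyanomethyl member.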